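`CC(C)O/[CH:9]=[CH:4]\[CH2:7][O:6][C:5]#[N:2]>>CC(C)O[C@@H:9]([CH:4]=[CH2:7])[N:2]=[C:5]=[O:6]`

`COC/[CH:9]=[CH:4]\[CH2:7][O:6][C:5]#[N:2]>>COC[C@H:9]([CH:4]=[CH2:7])[N:2]=[C:5]=[O:6]`

Each of the two reactions drawn here, read from left to right, is a [3,3]-sigmatropic rearrangement of an allylic cyanate or thiocyanate to an isocyanate or isothiocyanate.

One change between the two structures: the group on C9, isopropoxy in the isopropoxy member, methoxymethyl in the methoxymethyl member. Everything else in the two reactants is drawn alike. Each starts as an allylic cyanate: C7 is a methylene carrying O6, O6 carries the cyano group of C5 and N2, and C7 hangs on C4, which is double-bonded to C9. In the isopropoxy member the group is tied to C9 through its oxygen. That reactant is also an enol ether. In the methoxymethyl member a methylene stands on C9 and the methoxy oxygen sits on that methylene, one atom out. Either way the changed group stands directly on a reacting atom, the one that takes the new bond. The bond changes are the same in both: N2-C9 forms and O6-C7 breaks. C5-O6 rises to a double bond, C7-C4 rises to a double bond, C4-C9 drops to a single bond, and N2-C5 is drawn triple on the left and double on the right. The six reacting atoms N2, C5, O6, C7, C4 and C9 make a ring at the transition state. Each product has C9 carrying hydrogen, its group, the vinyl group of C4 and C7, and the isocyanate nitrogen N2.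

The numbers compared are electronic energies in the gas phase; for either member a barrier is the height above the reactant at its lowest located minimum; the geometries come from B3LYP-D3(BJ)/def2-SVP for both levels; which barrier is the lower is said only for gaps over 1.0 kcal/mol.

At B3LYP-D3(BJ)/def2-SVP the barrier is 9.3 kcal/mol for the isopropoxy member and 16.6 kcal/mol for the methoxymethyl member; between the two lies a gap of 7.3 kcal/mol, the isopropoxy member being the lower.

The isopropoxy member comes to a barrier of 13.1 kcal/mol at ωB97M-V/def2-TZVP, the methoxymethyl member to one of 19.2 kcal/mol, a gap of 6.1 kcal/mol with the isopropoxy member as the lower.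

The change from B3LYP-D3(BJ)/def2-SVP to ωB97M-V/def2-TZVP moves the isopropoxy member's barrier by +3.8 kcal/mol and the methoxymethyl member's by +2.6 kcal/mol; with its sign, as the methoxymethyl member's barrier less the isopropoxy member's, the gap reads +7.3 kcal/mol and then +6.1 kcal/mol: a move of 1.2 kcal/mol.

With 209 pairs of 152 reactions of this class counted, the median size of a barrier's move is 5.1 kcal/mol, that of a gap's move 0.7 kcal/mol; 1.5 kcal/mol or less is the move of eight gaps in ten; where the gap is called at B3LYP-D3(BJ)/def2-SVP, in 143 pairs, the order holds at ωB97M-V/def2-TZVP in 128, turns in none and is too close to call in 15; this pair is one of those counted.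

Should a further pair of this class come up, carry the gap over from B3LYP-D3(BJ)/def2-SVP to ωB97M-V/def2-TZVP unchanged and allow 1.5 kcal/mol, which covers eight cases of ten; against a gap's 0.7 kcal/mol, a barrier's own median move is 5.1 kcal/mol: twice as much or more; what is counted is what the change of level does to a pair's gap, not the error of either level.

Worked on this pair: a move of 1.2 kcal/mol, within the allowance of 1.5 kcal/mol; the pair's order holds: the isopropoxy member has the lower barrier at B3LYP-D3(BJ)/def2-SVP and at ωB97M-V/def2-TZVP.

How often such an estimate holds was counted on some computed cases of the class; for further cases it may hold less often.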